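`[H]/N=C(\C#N)[C@@H:3]1[C-:5](C)[N@@H+:1]1C`

N1-C3 and C5-C3 are the bonds to keep my eye on in this step: `[H]/N=C(\C#N)[C@@H:3]1[C-:5](C)[N@@H+:1]1C>>[H]/N=C(C#N)/[CH:3]=[C:5](\C)[NH:1]C`. The class of this step gathers steps that start from one molecule, drawn from a public data set and recomputed at one level, in each of which, as here, a carbon-nitrogen bond breaks and a carbon-carbon single bond becomes a double bond. The class takes in which changing bonds share an atom and leaves out all else in a structure; in size the members go up to 10 non-hydrogen atoms.

Reactant to begin with. It is one neutral molecule built on a three-membered ring of N1, C3 and C5, with two formal charges on ring atoms: plus on N1, minus on C5. N1 has four bonds as drawn, to C3, to C5, to a hydrogen and to a methyl group. C5 is the carbanion carbon, with its two ring bonds and a methyl group. C3 carries a hydrogen and an imine carbon; that imine carbon also holds a cyano group, and its nitrogen bears a hydrogen. C3 and N1 are both drawn as stereocentres.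

Now the change. N1-C3 breaks, and that opens the ring. C5-C3 rises to a double bond. No bond forms between atoms that are unbonded in the reactant.

The product is an open chain with both formal charges gone, and the double bond C5-C3 is what is new in it. N1 is now a neutral amine nitrogen bearing a hydrogen, a methyl group and C5. C5 bears the methyl group and N1 on the double bond, and C3 bears its hydrogen and the imine carbon.

The two barriers told here count from the minimum at the reactant end of the path; in this class one molecule passes through the saddle point; all at B3LYP-D3(BJ)/def2-SVP, geometries and harmonic frequencies too, as an ideal gas at 298.15 K and 1 atm. The Gibbs free energy of activation is the electronic barrier plus the changes in zero-point energy and thermal enthalpy, plus the entropy term, which is minus the temperature times the change in entropy. -1.5 kcal/mol: that is the correction of this step, whose barrier is 10.2 kcal/mol in electronic energy and 8.7 kcal/mol in free energy. -1.0 kcal/mol is the median correction over 74 of the class's steps, and -1.6 kcal/mol to -0.5 kcal/mol holds four in five of them; the step told here lies inside that range. Taking 1.0 kcal/mol off the electronic barrier of each of these steps gave the one in free energy to within 0.6 kcal/mol in at least four cases in five: the margin to keep. 10.2 kcal/mol less 1.0 kcal/mol leaves 9.2 kcal/mol; computed: 8.7 kcal/mol; the gap, 0.5 kcal/mol, lies inside the margin.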